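`O=c1o[cH:4][cH:7][cH:8][c:9]1Cl.CC(C)(C)[C:6]#[CH:5]>>CC(C)(C)[C:6]1=[CH:5][C@@H:4]2OC(=O)[C@@:9]1(Cl)[CH:8]=[CH:7]2`

`O=c1o[cH:4][cH:7][cH:8][c:9]1F.CC(C)(C)[C:6]#[CH:5]>>CC(C)(C)[C:6]1=[CH:5][C@@H:4]2OC(=O)[C@@:9]1(F)[CH:8]=[CH:7]2`

Each of the two reactions drawn here, read from left to right, is a Diels-Alder reaction of a 2-pyrone with an alkyne.

The chloro member and the fluoro member share one alkyne, whose terminal carbon C5 carries a hydrogen and whose internal carbon C6 carries a tert-butyl group. They also share the skeleton of the six-membered pyrone ring, which holds a ring oxygen, a carbonyl carbon and the four carbons C4, C7, C8 and C9. C4 is bonded to the ring oxygen, and C9 is bonded to the carbonyl carbon. The diene of the ring runs from C4 to C9. Two bonds form, C9-C6 and C4-C5, and no bond is drawn as breaking. C8-C7 rises to a double bond, C9-C8 and C7-C4 each drop to a single bond, and the triple bond C6-C5 becomes a double bond. The one group that is changed is the halogen on C9: chlorine in the chloro member, fluorine in the fluoro member. It sits directly on a reacting atom, which gains the new bond to C6. Each product is a bicyclic lactone. C4 and C9 are its bridgeheads, linked by three two-atom bridges: C6-C5, C8-C7 and the ester link of ring oxygen and carbonyl carbon. The halogen stays on C9.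

No structure is optimised anew in the solvent model: the geometries are the gas-phase ones; a gap is called only where it is larger than 1.0 kcal/mol; the barriers are told in electronic energy, all of them at B3LYP-D3(BJ)/def2-SVP; both members' barriers are counted from the separated molecules. In the gas phase one finds a barrier of 17.6 kcal/mol for the chloro member and of 16.1 kcal/mol for the fluoro member: the fluoro member has the lower one, by 1.5 kcal/mol. The barriers in a conductor-like polarizable continuum model of toluene are 18.2 kcal/mol for the chloro member and 16.8 kcal/mol for the fluoro member; between the two lies a gap of 1.4 kcal/mol, the fluoro member being the lower. The chloro member's barrier moves by +0.6 kcal/mol from the gas phase to the conductor-like model of toluene, the fluoro member's by +0.7 kcal/mol; with its sign, as the fluoro member's barrier less the chloro member's, the gap reads -1.5 kcal/mol and then -1.4 kcal/mol: a move of 0.1 kcal/mol. For the 533 pairs counted in this class, which 315 reactions make up, 0.7 kcal/mol is the median size of a barrier's move and 0.2 kcal/mol that of a gap's; eight of ten gaps move by 0.5 kcal/mol or less; the order that is called in the gas phase, in 344 pairs, stands in the conductor-like model of toluene in 320, is turned round in none and is too close to call in 24; the count holds this pair too. When a further pair of the class is taken up, take the gap in the gas phase as the estimate of the gap in the conductor-like model of toluene, usually to within 0.5 kcal/mol; against a gap's 0.2 kcal/mol, a barrier's own median move is 0.7 kcal/mol: twice as much or more; these numbers leave aside how near the continuum model comes to the truth. With 0.1 kcal/mol, the move of this pair's gap lies within the 0.5 kcal/mol that eight of ten keep; the order of the two holds, with the fluoro member the lower in the gas phase as in the conductor-like model of toluene.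

How often such an estimate holds was counted on some computed cases of the class; for further cases it may hold less often.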